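Student: If a paper quotes a barrier for this fragmentation, how much does that number depend on the level behind it?

Tutor: Start with the bonds. In `N[N:2]([NH:3][CH3:9])[CH2:1]O` the hydrogen H9 sits on the methyl carbon C9, and the hydroxymethyl carbon C1 hangs on N2. To reach the products, C9-H9 breaks and C1-N2 breaks, while C1-H9 forms. That hands H9 to C1 and releases methanol, `O[CH3:1]`. What remains is `N/[N:2]=[NH+:3]/[CH2-:9]`, drawn with a negative formal charge on C9, a positive one on N3, and N2-N3 rises to a double bond. At the saddle point the reacting atoms form a ring of five atoms: C1, N2, N3, C9 and H9.

The saddle point and the minima on both sides of it were optimised at B3LYP-D3(BJ)/def2-SVP; every other level named below is a single point on those structures. Before any energy, the convention: unless something else is named, an energy here is an electronic energy at B3LYP-D3(BJ)/def2-SVP in the gas phase, and a barrier is counted from the minimum at the reactant end of the path.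

Now the questions. How high is the climb at the geometry's own level? What do the other levels make of the same structures? And what is the part of the dispersion term?

For the barriers, the answer is this: keeping the structures of the saddle point and of the minima on both sides as B3LYP-D3(BJ)/def2-SVP gave them, the barrier in electronic energy above the minimum at the reactant end of the path in the gas phase is 60.4 kcal/mol at B3LYP-D3(BJ)/def2-SVP, 61.3 kcal/mol at B3LYP/def2-SVP, 71.2 kcal/mol at M06-2X/def2-TZVP and 70.8 kcal/mol at ωB97M-V/def2-TZVP.

The reaction energies deserve a paragraph of their own. The geometry's own level yields a reaction energy in electronic energy between the minima at the two ends of the path at B3LYP-D3(BJ)/def2-SVP in the gas phase that comes to 23.4 kcal/mol. With the dispersion term left out we have a reaction energy in electronic energy between the minima at the two ends of the path at B3LYP/def2-SVP//B3LYP-D3(BJ)/def2-SVP in the gas phase that comes to 22.7 kcal/mol. Next there is a reaction energy in electronic energy between the minima at the two ends of the path at M06-2X/def2-TZVP//B3LYP-D3(BJ)/def2-SVP in the gas phase that comes to 28.4 kcal/mol. Finally there is a reaction energy in electronic energy between the minima at the two ends of the path at ωB97M-V/def2-TZVP//B3LYP-D3(BJ)/def2-SVP in the gas phase that comes to 28.8 kcal/mol.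

Then the shifts, in the same order of levels. On the dispersion term, at B3LYP-D3(BJ)/def2-SVP, in electronic energy, the D3(BJ) dispersion term moves the barrier, counted from the minimum at the reactant end of the path, by 0.9 kcal/mol, which counts as about the same. Set against B3LYP-D3(BJ)/def2-SVP, M06-2X/def2-TZVP//B3LYP-D3(BJ)/def2-SVP raises the barrier, counted from the minimum at the reactant end of the path, by 10.9 kcal/mol, both in electronic energy in the gas phase. Set against B3LYP-D3(BJ)/def2-SVP, ωB97M-V/def2-TZVP//B3LYP-D3(BJ)/def2-SVP raises the barrier, counted from the minimum at the reactant end of the path, by 10.5 kcal/mol, both in electronic energy in the gas phase.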